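Notes for later, going slowly through the structures. Start at the reactant end of the path, before any bond has started to change, and write the whole step down: `O=[S:8]1(=O)[CH2:7][CH:9]=[CH:2][C:6](c2ccc(C(F)(F)F)cc2)=[CH:1][CH2:4]1>>O=[S:8]=O.FC(F)(F)c1ccc(/[C:6](=[CH:2]/[CH:9]=[CH2:7])[CH:1]=[CH2:4])cc1`. As drawn, from left to right, this step is a cheletropic loss of sulfur dioxide from a 2,7-dihydrothiepine 1,1-dioxide to a hexa-1,3,5-triene whose middle double bond is cis along the chain.

The reactant is a single molecule built on a seven-membered ring, so walk round it from sulfur. S8 carries two oxo oxygens and is bonded to two ring carbons, C7 and C4. From C7 the ring goes on to C9, and C9 shares a double bond with C2. C2 is joined by a single bond to C6, and C6 shares the second ring double bond with C1. C1 is bonded to C4, and C4 leads back to S8, which completes the circuit.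

Now the groups. C7 and C4 are both methylene carbons, each with two hydrogens, and each sits next to sulfur on one side and a vinylic carbon on the other. C9, C2 and C1 hold one hydrogen each. C6 holds none: it bears a phenyl ring, and that phenyl ring carries a trifluoromethyl group para to the point of attachment. Neither carbon on sulfur bears the aryl group directly. Counted along the ring, C4 is two bonds from C6, through C1, and C7 is three bonds from C6, through C9 and C2. The two ends of the ring are therefore different as drawn, even though both are methylene carbons.

What has to change: C7-S8 breaks and C4-S8 breaks. Sulfur leaves with both of its oxygens as `O=S=O`. No carbon-carbon connection is made or lost, so the six ring carbons stay linked as an open chain running C7, C9, C2, C6, C1, C4, and that chain is `[CH2:7]=[CH:9]/[CH:2]=[C:6](\[CH:1]=[CH2:4])c1ccc(C(F)(F)F)cc1`. Along it the double bonds move over: C7-C9 rises to a double bond, C2-C6 rises to a double bond and C1-C4 rises to a double bond, while C9-C2 drops to a single bond and C6-C1 drops to a single bond. C7 and C4 end up as the two terminal methylene carbons, each with its two hydrogens. C6 keeps the aryl group and now stands in the middle double bond, with the C1-C4 vinyl unit beside the aryl group on the same carbon.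

How far a bond has come means the share that it has made of its change in Wiberg bond order between the path's two ends; energies are electronic, at B3LYP-D3(BJ)/def2-SVP, in the gas phase, counted from the minimum at the reactant end of the path. This step's barrier is 21.3 kcal/mol and its reaction energy +4.1 kcal/mol. The saddle point in numbers: C7-S8 2.29 Å (bond order 0.31) and C4-S8 2.49 Å (bond order 0.21). There the two breaking bonds have come 65% of their way on the mean; in its class, 106 steps computed alike, the median is 64% and eight of ten lie between 59% and 67%: this step lies inside that span. Up to a reaction energy of +12.3 kcal/mol, their median, these steps make up the less uphill half, with saddle points at a median of 63%; the other half at 65%: 2 points apart, the less uphill half the less far along, but step by step the tie is weak (a correlation of +0.47 between reaction energy and progress; under +0.50): in this class the two halves do not part clearly; this step is of the less uphill half. Its class beside two others computed alike, in the order of their median reaction energies; each gives that median and the median of how far the bonds have come at the saddle points: 80 steps of the kind an oxidation of a sulfide or thiophene at sulfur by a peracid: -41.9 kcal/mol, 26%; 32 steps of the kind a 1,3-dipolar cycloaddition of a nitrone to a thiocarbonyl group: -15.2 kcal/mol, 34%; this step's own class, 106 steps: +12.3 kcal/mol, 64%. Within 5 points of the median of this step's class: there lie eight of ten or more of its steps, and so much a next step of the class has to allow for. On the same geometries the more reliable ωB97M-V/def2-TZVP gives this step a barrier of 38.2 kcal/mol and a reaction energy of +16.6 kcal/mol. At ωB97M-V/def2-TZVP the median reaction energy for this step's class would be about +22 kcal/mol in place of +12.3 kcal/mol. At ωB97M-V/def2-TZVP the median reaction energy for the oxidation of a sulfide or thiophene at sulfur by a peracid would be about -52 kcal/mol in place of -41.9 kcal/mol.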